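Start with the bonds that form or break, reaction by reaction. `N[CH:9]=[O:7].C=[CH:10][NH:1]O>>C=[CH:10][O:7][C@@H:9](N)[NH:1]O` is the first reaction. Here N1-C9 forms, C10-O7 forms and N1-C10 breaks. On top of those, C9-O7 drops to a single bond.

Who is who. Formamide is `N[CH:9]=[O:7]`: C9 carries a hydrogen and an amino group and is double-bonded to O7. The reactant `C=[CH:10][NH:1]O` has a vinyl group on N1, with C10 as the vinyl carbon attached to nitrogen, and N1 also holds a hydrogen and a hydroxy group. Read the product `C=[CH:10][O:7][C@@H:9](N)[NH:1]O` along its chain: a terminal methylene double-bonded to C10, then O7, then C9 with its hydrogen and the amino group, then N1 with its hydrogen and hydroxy group. The vinyl group has gone from nitrogen to oxygen, and N1 now has C9 as its carbon neighbour. New at the end: an oxygen joined to two carbons, and a carbon bearing one oxygen and two nitrogens, drawn as a stereocentre. Gone at the end: the carbonyl group. The vinyl double bond is there on both sides, and so are the amino group and the hydroxy group on nitrogen. Every hydrogen sits on the atom it started on: on C9, on the amino nitrogen, on the vinyl carbons, on N1 and on the hydroxy oxygen. The reacting atoms N1, C9, O7 and C10 form a ring of four atoms at the transition state.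

`OC1C[CH2:6][N:8]1[OH:13].[NH:5]=[CH2:14]>>OC(C[CH2:6][CH2:14][NH2:5])[N:8]=[O:13]` is the second reaction. Here C14-C6 forms, N5-H13 forms, C6-N8 breaks and O13-H13 breaks. C14-N5 drops to a single bond, and N8-O13 rises to a double bond.

The reactant `OC1C[CH2:6][N:8]1[OH:13]` is a ring of four atoms, one nitrogen and three carbons. N8 is the ring nitrogen and carries O13, a hydroxy oxygen with H13 on it. C6 is the ring methylene bonded to N8, and the ring carbon on the other side of N8 bears a separate hydroxy group. Methanimine, `[CH2:14]=[NH:5]`, brings the double bond between C14 and N5, with hydrogens on both atoms. The product `[NH2:5][CH2:14][CH2:6]CC(O)[N:8]=[O:13]` is an open chain. From one end it runs: the amino group with N5, then C14, then C6, then a further methylene, then the carbon with the hydroxy group, then N8 double-bonded to O13. The ring has opened, and C14 now stands between N5 and C6. The N8 end is a nitroso group, the N5 end a primary amino group. Bonds to hydrogen sit on the two hydroxy oxygens, on the ring carbons, on C14 and on N5. The reacting atoms C14, C6, N8, O13, H13 and N5 form a ring of six atoms at the transition state.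

Now the two drawings next to each other. Two bonds form in each reaction. One bond breaks in the first reaction and two break in the second. In each reaction a nitrogen gives up a bond to carbon, and in each a double bond from carbon to a heteroatom ends as a single bond, to oxygen in the first reaction and to nitrogen in the second. Each has a hydroxy group on nitrogen at the start. Each product is open-chain and holds an amino group. The first product keeps a carbon-carbon double bond, and the second has a nitrogen-oxygen double bond in its place. Formal charges appear nowhere in the drawings. The ring of reacting atoms holds carbon, nitrogen and oxygen in each reaction, and a hydrogen stands in it in the second alone.

Side by side, one or more of the bonds that form or break in the second reaction end at a hydrogen atom, in the first reaction none does; both start from two molecules and end as one; the two are paired because their electronic barriers lie within 5.0 kcal/mol, their heavy atoms within three, they share no molecule and are not of one class.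

Each barrier is counted from the separated molecules; all stand at ωB97M-V/def2-TZVP on geometries from B3LYP-D3(BJ)/def2-SVP in the gas phase. Temperature 298.15 K; zero-point and thermal terms from a frequency calculation at B3LYP-D3(BJ)/def2-SVP.

The first reaction's barrier in kcal/mol: electronic energy 53.1; with zero-point energy 54.8; enthalpy 53.3; free energy (harmonic, 1 atm) 67.6; free energy (low modes after Grimme, 1 M) 65.8.

The second reaction's barrier in kcal/mol: electronic energy 52.7; with zero-point energy 52.2; enthalpy 51.1; free energy (harmonic, 1 atm) 63.9; free energy (low modes after Grimme, 1 M) 62.2.

At 298.15 K a move of the standard state from 1 atm to 1 M takes 1.9 kcal/mol (RT ln 24.46) off both free-energy barriers: two molecules become one saddle point in each reaction. The low modes' treatment after Grimme moves the first reaction's barrier by about +0.2 and the second's by about +0.2 kcal/mol in the last step, apart from the standard state.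

In electronic energy the two barriers lie within 1.0 kcal/mol of each other; in free energy (low modes after Grimme, 1 M) the first reaction's is the higher by 3.6 kcal/mol. Zero-point energy changes the first reaction's barrier less the second's by +2.2, the step to enthalpy by -0.4, the step to free energy by +1.5 and the last step by -0.1 kcal/mol: +3.2 kcal/mol in all, from +0.4 kcal/mol in electronic energy to +3.6 kcal/mol in free energy (low modes after Grimme, 1 M); a plus raises the first reaction's barrier against the second's. No other step moves the gap as far as zero-point energy does; in 57 of every 100 pairs of this kind (a hydrogen at the changing bonds in one reaction alone; both from two molecules to one) chosen as this one is, computed alike, in which one step leads at all, the same step leads. Zero-point energy shifts the second reaction's barrier by -0.5 and the first reaction's by +1.7 kcal/mol; the lower of the two steps is the second reaction's.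

O13-H13 breaks at the hydroxy group on N8, the ring nitrogen of the second reaction's cyclic reactant.

Counted off the drawings, the first reaction has eight bonds to hydrogen at its start and the second ten. The first reaction has eight modes above 2,500 cm-1 in the two separate molecules and eight at the saddle point; the second has ten and nine; in both the first count equals the number of bonds to hydrogen atoms; in the second reaction one bond to hydrogen breaks, O13-H13, and one such mode is missing at the saddle point; in the first reaction none breaks and none is missing. Of the two zero-point steps the modes above 2,500 cm-1 give -1.4 in the first reaction and -5.2 kcal/mol in the second, the lower in the second reaction; all other modes together give +3.1 in the first and +4.7 kcal/mol in the second. In the second reaction all other modes together give back about what the modes above 2,500 cm-1 take. As in 67 of 100 pairs of this kind, the reaction with a hydrogen among the atoms whose bonds form or break has the lower zero-point step; this share is counted over all pairs of the kind, and asks only which zero-point step is the lower.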